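Student: In the azide group, is it the middle nitrogen whose charge changes most on the way to the transition state?

Tutor: Here is the reaction as drawn: `Clc1ccc([N:6]=[N+:3]=[N-:4])cc1.C/[CH:9]=[CH:2]/C=O>>C[C@@H:9]1[N:6](c2ccc(Cl)cc2)[N:3]=[N:4][C@H:2]1C=O`. An aryl azide with a chlorine on its ring meets an unsaturated aldehyde that bears a methyl group. Two bonds form, N6-C9 and N4-C2, and a five-membered ring of three nitrogens and two carbons closes. In the calculation the reactant end of the path is one complex in which the two partners lie side by side.

Reactant end of the path, transition state, product end: in that order, the labelled atoms' IAO charges, at B3LYP-D3(BJ)/def2-SVP, in e: N6 -0.25, -0.16, -0.05; N3 0.34, 0.19, -0.02; N4 -0.16, -0.14, -0.20; C9 -0.05, -0.03, -0.03; C2 -0.23, -0.22, -0.09.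

N3 is the middle nitrogen of the azide group, drawn with a formal positive charge between N6 and N4, and the largest shift toward negative charge among the labelled atoms on the way to the transition state is N3's: 0.15 e. Of the whole shift in charge on the labelled atoms the larger part lies after the transition state. With the azide as one partner and the aldehyde with its alkene carbons C9 and C2 as the other, neither partner's net charge reaches 0.05 e at the transition state.

Bond by bond, the Wiberg order (IAO basis, at B3LYP-D3(BJ)/def2-SVP) at the reactant end of the path, the transition state, the product end: N6-C9 0.00, 0.36, 0.95; N4-C2 0.00, 0.32, 0.97; N6-N3 1.50, 1.39, 1.18; C9-C2 1.82, 1.44, 0.98; N4-N3 2.32, 2.11, 1.77.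

N4 is the terminal nitrogen of the azide group, and C2 is the alkene carbon next to the aldehyde group. N4-C2 makes up 58% of the stretching of the two forming bonds in the transition state's imaginary mode (359i cm-1): the largest share. N3 keeps both of its nitrogen neighbours in the ring of the product. Added up over the changing bonds that end at one atom, the Wiberg orders at the reactant end of the path, at the transition state and at the product end come to: N3 (N6-N3 and N4-N3): 3.82, 3.50, 2.95, at the transition state neither lowest nor highest by as much as 0.10. For the ring closure between the azide group and the alkene carbons the computed path has a barrier of 18.5 kcal/mol in electronic energy above the separated molecules at ωB97M-V/def2-TZVP//B3LYP-D3(BJ)/def2-SVP in the gas phase.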